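Let us begin with what the forecaster could see: the structures, the bonds that change and what was asked. It could see no number of the calculation, so you now stand where it stood. Here is the step: `C[C:2]([CH:7]=[CH2:1])([O:10][c:6]1[cH:4][c:3](O)c(/C=C2\SC(=O)N(C2=O)CC(CC)CC)cc1C(F)(F)F)C>>C1(=O)N(CC(CC)CC)C(=O)/C(S1)=C/C1C=C(C(F)(F)F)[C:6](=[O:10])[C@@H:4]([CH2:1][CH:7]=[C:2](C)C)[C:3]=1O`. As drawn, the step is a Claisen rearrangement of an allyl aryl ether.

What can you read off the drawing? O10 joins ring carbon C6 to C2, and C2 carries two methyl groups and the vinyl unit of C7 and C1. Ring carbon C4 bears a hydrogen and lies between C6 and C3, and C3 carries a hydroxyl group. The trifluoromethyl group stands on the ring carbon at the other side of C6. On the right of the arrow, C1-C4 is a new bond and C2-O10 is lost. C1-C7 falls to a single bond, while C7-C2 and O10-C6 each rise to a double bond.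

What would you say about the barrier? The forecaster reasoned that dearomatising the ring should keep the barrier up. The forecaster argued that the two methyl groups on C2 should weaken the carbon-oxygen bond. It thought they would stabilise partial positive charge on the allyl fragment. It reasoned that the trifluoromethyl group would make the aryloxy fragment a better leaving group. The hydroxyl group next to C4 should help that carbon attack the allyl terminus. The forecaster concluded that these effects should bring the barrier below that of an unsubstituted allyl aryl ether.

And the transition state? The forecaster pictured it as dissociative. It expected C2-O10 to be strongly stretched because the tertiary centre and the good leaving group should favour cleavage. It expected C1-C4 to remain long because C1 should engage the ring only once much of the cleavage had occurred.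

Now to the calculation. The source of geometries and energies is a neural network potential named OrbMol v2. Gas-phase electronic energy is meant, measured from the minimum on the reactant side.

How high is the step? The reactant faces a barrier that comes to 33.3 kcal/mol. The blind guess of 29.0 kcal/mol for the barrier turned out 4.3 kcal/mol too low. The path was followed from one initial conformer.

And the product? Set beside the reactant, it gives an 8.1 kcal/mol reaction energy from start to end of the path.

What do the bonds look like at the saddle point? The bond orders are of Wiberg's kind, from GFN2-xTB. Around the ring and its oxygen you find C6-C4 with a bond order of 1.18 in the transition structure, C4-C3 with a bond order of 1.28 and O10-C6 with a bond order of 1.49. In the allyl chain you find C7-C2 with a bond order of 1.38 and C1-C7 with a bond order of 1.53. For the two bonds drawn as forming and breaking, the saddle point has C1-C4 with a bond order of 0.29 and C2-O10 with a bond order of 0.22.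

What are those two in ångström? Take the carbon-oxygen bond: the reactant has C2-O10 measuring 1.45 Å at the path's reactant end, and the saddle point has C2-O10 of length 2.20 Å in the transition state. The forecast of 2.30 Å for C2-O10 was 0.10 Å too long. Now the carbon-carbon bond: the product has a C1-C4 separation of 1.57 Å at the end of the path, and the saddle point has C1-C4 at 2.24 Å at the saddle point. The forecast of 2.45 Å for C1-C4 lay 0.21 Å too long. The potential stands in for ωB97M-V with def2-TZVPD. To match DFT on steps of this kind, the energy of the saddle point was lowered by three tenths of a kcal/mol.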